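In `C[Si](C)(C)O[C:9]([O:2][CH2:4][CH:3]=[CH2:5])=[CH2:1]` the carbon C9 carries three things: a trimethylsilyloxy group, the terminal methylene C1 through a double bond, and the oxygen O2. That oxygen is tied to an allyl group, C4 being its methylene carbon, C3 the middle carbon and C5 the terminal alkene carbon. The product `C[Si](C)(C)O[C:9](=[O:2])[CH2:1][CH2:5][CH:3]=[CH2:4]` is a silyl ester in which the allyl unit has been turned end for end.

Reading the two drawings side by side gives the bookkeeping. C1-C5 forms and O2-C4 breaks. C9-O2 rises to a double bond, and so does C4-C3. C1-C9 drops to a single bond, as does C3-C5. The silyl group and its oxygen keep their places on C9 throughout. The atoms C1, C9, O2, C4, C3 and C5 are the reacting ones, and at the saddle point located in the calculation they form a ring of six atoms in a boat shape.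

Every stationary point of this step, the saddle point as well as the minima on both sides of it, was optimised once; the two further levels discussed here are single points on those structures. Two questions are then open. How high is the barrier at the level of the geometry? And what does each of the other two levels make of the same stationary points?

For the convention used in what comes next, the level is B3LYP-D3(BJ)/def2-SVP in the gas phase and the energies are given in electronic energy, unless something else is named; a barrier is counted from the reactant at its lowest located minimum. The rearrangement has a barrier in electronic energy above the reactant at its lowest located minimum at B3LYP-D3(BJ)/def2-SVP in the gas phase that comes to 23.1 kcal/mol. The first of the single-point levels assigns it a barrier in electronic energy above the reactant at its lowest located minimum at PBE0-D3(BJ)/def2-SVP//B3LYP-D3(BJ)/def2-SVP in the gas phase that comes to 26.4 kcal/mol. The second returns a barrier in electronic energy above the reactant at its lowest located minimum at ωB97M-V/def2-SVP//B3LYP-D3(BJ)/def2-SVP in the gas phase that comes to 30.2 kcal/mol.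

The reaction energies can be taken in the same order of levels. At the geometry's own level the step has a reaction energy in electronic energy between the separate, relaxed molecules of the two sides at B3LYP-D3(BJ)/def2-SVP in the gas phase that comes to -33.2 kcal/mol. Next comes a reaction energy in electronic energy between the separate, relaxed molecules of the two sides at PBE0-D3(BJ)/def2-SVP//B3LYP-D3(BJ)/def2-SVP in the gas phase that comes to -34.5 kcal/mol. The remaining level yields a reaction energy in electronic energy between the separate, relaxed molecules of the two sides at ωB97M-V/def2-SVP//B3LYP-D3(BJ)/def2-SVP in the gas phase that comes to -34.1 kcal/mol.

What remains is the size of each shift in the barrier for this one saddle point. For the first single-point level, set against B3LYP-D3(BJ)/def2-SVP, PBE0-D3(BJ)/def2-SVP//B3LYP-D3(BJ)/def2-SVP raises the barrier, counted from the reactant at its lowest located minimum, by 3.3 kcal/mol, both in electronic energy in the gas phase. For the second, set against B3LYP-D3(BJ)/def2-SVP, ωB97M-V/def2-SVP//B3LYP-D3(BJ)/def2-SVP raises the barrier, counted from the reactant at its lowest located minimum, by 7.0 kcal/mol, both in electronic energy in the gas phase.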